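I start with the drawing: `[O-:6][C@]([NH2+:10]CCC)(OC)[C@@]1(C[C@@H](OC(=O)/C=C/c2cc(c(O)cc2)O)[C@H](O)[C@@H]([C@H]1O)O)O.[nH:4]1cccc[c:7]1=[O:5]>>CCC[NH:10][C@]([OH:6])([C@@]1(C[C@@H](OC(=O)/C=C/c2ccc(c(c2)O)O)[C@@H]([C@@H]([C@H]1O)O)O)O)OC.[c:7]1([OH:5])cccc[n:4]1`

I read the substrate. N10 carries a propyl group, H10 and a positive charge. O6 carries a negative charge. Both sit on one carbon. That carbon also bears a methoxy group and a ring carbon with a hydroxyl group. I read the pyridone. N4 carries H4. C7, bonded to N4, carries O5 as a carbonyl oxygen.

In kind, the step is a proton relay through 2-pyridone that turns a zwitterionic tetrahedral adduct into the neutral one.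

Now I list the bonds. O6-H4 forms. H10-O5 forms. N10-H10 breaks. N4-H4 breaks. Two bonds form and two break. O6 takes H4 from N4. O5 takes H10 from N10. That is my list, and I commit to it.

What should happen at the saddle point? The forecaster reasoned that charge separation across one carbon would be very costly. It expected O6 to pull hardest on H4. It expected H4 to sit largely on O6 in the transition state. H10 should be in flight between N10 and O5. It expected H10-O5 to be well developed and clearly longer than a final hydroxyl bond. It reasoned that a high-lying reactant and short contacts should keep the barrier shallow.

Now I go to the numbers. I need a reference for each bond. For the bonds that must break, the calculation yields an N4-H4 distance of 1.05 Å at the path's reactant end and N10-H10 measuring 1.04 Å at the path's reactant end.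

Next comes the saddle point itself. The computed structure shows lengths of 1.15 Å for O6-H4 and 1.44 Å for H10-O5 and 1.12 Å for N10-H10 and 1.35 Å for N4-H4 at the transition state.

For the proton on O6, the guess of 1.12 Å for O6-H4 ended up 0.03 Å too short. The guess of 1.40 Å for H10-O5 ended up 0.04 Å too short.

The bonds that must form have their reference in O6-H4 measuring 0.99 Å at the end of the path and H10-O5 measuring 1.00 Å at the product end of the path.

I want a second measure of these bonds. Bond orders are Wiberg values, from GFN2-xTB. The forming pair shows O6-H4 with a bond order of 0.51 at the saddle point and H10-O5 with a bond order of 0.23. The breaking pair shows N10-H10 with a bond order of 0.66 and N4-H4 with a bond order of 0.35. The carbon-oxygen bond of the pyridone shows O5-C7 with a bond order of 1.37.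

Now the energy. How high is the step?

Gas-phase electronic energy is meant, measured from the minimum at the start of the path, unless said otherwise; at the start of the path the molecules lie together as one complex. Both energies and geometries were produced by OrbMol v2 (a neural network potential).

The computation yields a 4.7 kcal/mol barrier. The blind guess of 3.0 kcal/mol for the barrier came out 1.7 kcal/mol too low. The barrier is that of one initial conformer.

One question remains: where does the step finish? The balance comes out as a -2.5 kcal/mol reaction energy, between the path's two minima, with the products still together as one complex. The potential approximates ωB97M-V/def2-TZVPD. To match DFT on similar steps, the energy of the saddle point was lowered by three tenths of a kcal/mol.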